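`F[C:8]F.N#CC[C:5]1=[CH:2]CCCC1`

This case is compact, and the drawn structures fix which atoms end up joined. C8 has two bonds, both to fluorine. C5 is a carbon of a six-membered ring and carries the cyanomethyl group, whose cyano group stands one methylene away from the ring. C2, the partner of C5 in the ring double bond, carries one hydrogen. The remaining four ring carbons are methylene groups, and no bond to them changes as drawn. The reaction as drawn is `F[C:8]F.N#CC[C:5]1=[CH:2]CCCC1>>N#CC[C@:5]12CCCC[C@H:2]1[C:8]2(F)F`.

As drawn, from left to right, this step is an addition of a singlet carbene to an alkene (cyclopropanation).

Two bonds form, C8-C5 and C8-C2, and C5-C2 drops to a single bond. C5, C2 and C8 thereby make up a three-membered ring that shares the C5-C2 edge with the six-membered ring. C8 keeps both fluorine atoms, C2 keeps its hydrogen, and C5 keeps the cyanomethyl group. The structures settle this much of the connectivity, and they leave open how the energy runs from one side to the other. The path is therefore followed here from the reactant end.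

In the discussion below, what follows is electronic energy at B3LYP-D3(BJ)/def2-SVP in the gas phase, with each barrier counted from the complex of the two partners, wherever nothing else is named. Likewise, by bond order is meant the Wiberg bond order in the IAO basis, by charge the IAO charge.

The atom to watch is C8, with its distances to C5 and C2. 1% into the stretch of the path in which the bonds change, the electronic energy at B3LYP-D3(BJ)/def2-SVP in the gas phase stands at 0.9 kcal/mol above the complex of the two partners; C8-C5 is 2.86 Å long (bond order 0.09), C8-C2 is 2.57 Å long (0.11).

Where does the transition state lie? The transition state comes at 39% of the stretch of the path in which the bonds change.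

Which distances and bond orders does C8 have at that point? 39% into the stretch of the path in which the bonds change, the electronic energy at B3LYP-D3(BJ)/def2-SVP in the gas phase stands at 4.6 kcal/mol above the complex of the two partners; C8-C5 is 2.52 Å long (bond order 0.33), C8-C2 is 1.97 Å long (0.45).

How far have the forming bonds come there, taken as a pair? The two forming bonds have made 38% of their change in bond order at the transition state, on average: by that measure (under 40% early, over 60% late) it is early; where it lies on the way, in per cent of the stretch, is another measure.

How high does this transition state stand? The calculation gives a barrier of 4.6 kcal/mol at B3LYP-D3(BJ)/def2-SVP in the gas phase, in electronic energy, above the complex of the two partners. Beside it stands a barrier of 10.2 kcal/mol at ωB97M-V/def2-TZVP//B3LYP-D3(BJ)/def2-SVP in the gas phase, in electronic energy, above the complex of the two partners.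

Along the path the bonds change in one stage.

Beyond the transition state, the bonds to read are again C8-C5 and C8-C2. 97% into the stretch of the path in which the bonds change, the electronic energy at B3LYP-D3(BJ)/def2-SVP in the gas phase stands at 24.4 kcal/mol below the complex of the two partners; C8-C5 is 1.76 Å long (bond order 0.80), C8-C2 is 1.47 Å long (0.98).

The point at 97% of that stretch is not the path's end: its energy stands 23.0 kcal/mol above the minimum at the product end of the path. The step as a whole carries a -47.4 kcal/mol reaction energy at B3LYP-D3(BJ)/def2-SVP in the gas phase, in electronic energy, between the minima at the two ends of the path.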